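A: In `CC(C)[C-:6]([CH:8]=[CH2:4])[N+:3]#[C:7]C>>CC(C)[C:6]1=[CH:8][CH2:4][C:7](C)=[N:3]1` the one new bond is C7-C4, and no bond breaks. C8-C4 drops to a single bond, N3-C7 drops from a triple to a double bond, and C6-C8 rises to a double bond. As drawn, from left to right, this step is a 1,5-electrocyclisation of a C-vinyl nitrile ylide.

B: What sits on the atoms involved?

A: C7 carries a methyl group, C4 is a methylene end, C8 carries one hydrogen, and C6 carries an isopropyl group and is bonded to N3. The drawing puts a negative charge on C6 and a positive charge on N3, and the product carries neither. The product holds a five-membered ring.

B: Then the methylene end has to reach C7. How long is that gap at the transition state, and how far has the new bond come?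

A: Charges are IAO charges and bond orders are Wiberg bond orders in the IAO basis, at B3LYP-D3(BJ)/def2-SVP. The optimised saddle point has C7-C4 at 2.45 Å at the transition state and a C7-C4 bond order of 0.32. The finished ring has C7-C4 at 1.51 Å at the product end of the path. C7-C4 has made 25% of its change in bond order at the transition state. The transition state is early.

B: And the bonds along the chain?

A: The same structure shows a C8-C4 bond order of 1.58 at the transition state, a C6-C8 bond order of 1.33 and a C6-N3 bond order of 1.36.

B: Does charge shift at the two ends of the new bond?

A: At C7 the calculation has a charge of -0.04 e on C7 at the reactant end of the path, then a charge of 0.04 e on C7 at the transition state. At C4 it has a charge of -0.31 e on C4 at the reactant end of the path, then a charge of -0.33 e on C4 at the transition state.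

B: Does the path pause anywhere, and what marks the saddle point?

A: Along the path the bonds change in one stage. The saddle point has a single imaginary frequency of 389i cm-1.

B: How high is the climb?

A: Energies are given in electronic energy with zero-point energy at B3LYP-D3(BJ)/def2-TZVP//B3LYP-D3(BJ)/def2-SVP in the gas phase, unless something else is named, and a barrier is counted from the reactant at its lowest located minimum. For this ring closure the calculation gives a barrier in electronic energy with zero-point energy above the reactant at its lowest located minimum at B3LYP-D3(BJ)/def2-TZVP//B3LYP-D3(BJ)/def2-SVP in the gas phase that comes to 11.3 kcal/mol.

B: And where does the step end?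

A: It ends with a reaction energy in electronic energy with zero-point energy between the separate, relaxed molecules of the two sides at B3LYP-D3(BJ)/def2-TZVP//B3LYP-D3(BJ)/def2-SVP in the gas phase that comes to -40.1 kcal/mol. This step's reaction energy is better taken from ωB97M-V/def2-TZVP, which on the same geometries gives -50.8 kcal/mol with zero-point energy.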